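Look at the two molecules on the board, `C[N-:1][N+:4]#[C:5]c1ccc(F)cc1` and `C1CC1[C:6]#[CH:9]`. What sits on the reacting atoms? In the fluorophenyl molecule, C5 carries the aromatic ring, N1 carries a methyl group, and N4 stands between them. N4 bears the formal positive charge and N1 the formal negative one. In the cyclopropyl molecule, C6 carries the three-membered ring, C9 carries a hydrogen, and a triple bond joins the two.

Which bonds can form? C5 and N1 are the two open ends of one molecule, and C6 and C9 are the two ends of the triple bond, so two pairings are possible. On the substituted carbon at nitrogen path, `C[N-:1][N+:4]#[C:5]c1ccc(F)cc1.C1CC1[C:6]#[CH:9]>>C[n:1]1[n:4][c:5](-c2ccc(F)cc2)[cH:9][c:6]1C1CC1`, C5-C9 forms and N1-C6 forms. You can see that the cyclopropyl-bearing carbon lands beside the methyl-bearing nitrogen. On the substituted carbon at carbon path, `C[N-:1][N+:4]#[C:5]c1ccc(F)cc1.C1CC1[C:6]#[CH:9]>>C[n:1]1[n:4][c:5](-c2ccc(F)cc2)[c:6](C2CC2)[cH:9]1`, C5-C6 forms and N1-C9 forms. Here the cyclopropyl-bearing carbon lands beside the aryl-bearing carbon. Either way, the product holds a ring of five atoms: N1, N4, C5 and the two carbons of the former triple bond.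

What would you expect from these structures alone? The forecaster reasoned that C5 would be the nucleophilic end of its molecule, with the larger frontier coefficient. The forecaster reasoned that the cyclopropyl group would act as a mild donor and leave C9 as the electrophilic end with the larger accepting coefficient, a premise that is probably mistaken, since a donor on C6 tends to make C9 the nucleophilic end. On that premise, the forecaster thought that matching large with large would pair C5 with C9. The forecaster argued that the other pairing would press the cyclopropyl group against the fluorophenyl ring. The forecaster expected that the substituted carbon at nitrogen path would have the lower barrier.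

The level is ωB97M-V/def2-TZVP//B3LYP-D3(BJ)/def2-SVP in the gas phase, the energies are given in electronic energy and a barrier is counted from the separated molecules, unless something else is named. On the barriers, the blind forecast that the substituted carbon at nitrogen path would have the lower barrier does not hold: the barrier in electronic energy above the separated molecules at ωB97M-V/def2-TZVP//B3LYP-D3(BJ)/def2-SVP in the gas phase on the substituted carbon at nitrogen path, 9.2 kcal/mol, and that on the substituted carbon at carbon path, 8.3 kcal/mol, are about the same.

So what do the two saddle points look like? At each one the reacting atoms form a ring of five atoms. Bond orders are Wiberg bond orders in the IAO basis, at B3LYP-D3(BJ)/def2-SVP.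

Take the path that joins C5 to C9. Its optimised saddle point shows lengths of 2.32 Å for C5-C9 and 2.54 Å for N1-C6 at the transition state of the substituted carbon at nitrogen path. How far have these two bonds come? C5-C9 stands at 17% of its change in bond order, and N1-C6 stands at 12% of its change in bond order.

Now turn to the path that joins C5 to C6. Its saddle point has lengths of 2.37 Å for C5-C6 and 2.35 Å for N1-C9 at the transition state of the substituted carbon at carbon path. And the bond orders? C5-C6 stands at 16% of its change in bond order, and N1-C9 stands at 16% of its change in bond order. Read those two values as a pair: at the transition state of the substituted carbon at carbon path, N1-C9 and C5-C6 are about equally far along.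

Where do these saddle points lie between the two ends of the reaction? The transition state is early in both paths.

Back to the heights, then, with both geometries in front of you. The barrier in electronic energy above the separated molecules at ωB97M-V/def2-TZVP//B3LYP-D3(BJ)/def2-SVP in the gas phase of the substituted carbon at carbon path and that of the substituted carbon at nitrogen path lie 0.9 kcal/mol apart, which counts as about the same. The substituted carbon at carbon path and the substituted carbon at nitrogen path lie too close to name a winner. Put a second pair of barriers beside that pair: the barrier in electronic energy above the separated molecules at B3LYP-D3(BJ)/def2-SVP in the gas phase on the substituted carbon at nitrogen path, 5.1 kcal/mol, and that on the substituted carbon at carbon path, 4.9 kcal/mol, are about the same.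

And what about the two products? The reaction energy in electronic energy between the separate, relaxed molecules of the two sides at ωB97M-V/def2-TZVP//B3LYP-D3(BJ)/def2-SVP in the gas phase on the substituted carbon at nitrogen path, -114.7 kcal/mol, is lower than that on the substituted carbon at carbon path, -112.5 kcal/mol.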